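`n1[c:3]([nH:1]c2ccccc21)[NH:2][C:7](=[O:6])[C:8](=[O:5])CC(c1c(C)nc(s1)C(N)=S)=O`
`O[C@@]1(/C=C/C(=[CH:11]\[C:15](=[O:13])[NH:9][c:14]2ccc(N)c[cH:12]2)C)C(C)=CC(CC1(C)C)=O`

A ketone carbon, C8, and a benzimidazole ring stand at either end of the moving bond in `n1[c:3]([nH:1]c2ccccc21)[NH:2][C:7](=[O:6])[C:8](=[O:5])CC(c1c(C)nc(s1)C(N)=S)=O`, case A: C8 carries O5 and leads through a methylene group to another ketone on a thiazole ring, while C3 belongs to the benzimidazole, whose ring nitrogen holds H1. An alkene carbon, C11, and a benzene ring stand the same way in `O[C@@]1(/C=C/C(=[CH:11]\[C:15](=[O:13])[NH:9][c:14]2ccc(N)c[cH:12]2)C)C(C)=CC(CC1(C)C)=O`, case B: C11 opens a diene chain that ends at a cyclohexenone ring, while C14 belongs to a ring with an amino group opposite it. In each the step is a turn about the bond from carbon to nitrogen of an N-aryl amide. At both moving bonds a carbonyl carbon meets a nitrogen that holds a hydrogen and an aromatic carbon, and that much is common ground. The difference lies in the neighbours: case A offers O5 and H1 as extra polar atoms beside the amide, whereas case B sets the alkene carbon C11 and the ring carbon C12 there. The coordinates and energies were taken from a neural network potential, OrbMol v2. We take case A first and follow the atoms around C7-N2 as the amide turns. In the form it leaves C3 of case A stands on the side of O6, and in the form it reaches H2 does. Does the bond stretch on the way up? C7-N2 of case A goes from 1.35 Å in the form it leaves to 1.43 Å in the transition structure and to 1.36 Å in the form it reaches. Now we track the benzimidazole hydrogen and the neighbouring oxygens, contact by contact. The contact H2···O5 of case A reads 3.7 Å in the transition state, against 2.3 Å in the form it leaves and 4.0 Å in the form it reaches. H1···O5 of case A reads 2.7 Å in the transition structure, against 5.0 Å in the form it leaves and 1.9 Å in the form it reaches. The distance H1···O6 of case A is 2.1 Å in the form it leaves, 3.4 Å at the transition state and 4.3 Å in the form it reaches. Do the neighbouring bonds stay still meanwhile? A turn about C8-C7 of case A comes with the motion, and a turn about N2-C3 of case A comes with the motion. Now we put energies on the board. The zero is the starting minimum, with gas-phase electronic energy. We write down a 22.9 kcal/mol barrier for case A. One starting conformer of each molecule was followed. The end of case A lies 7.8 kcal/mol above the start. OrbMol v2 mimics ωB97M-V in def2-TZVPD. We turn to case B and ask the same questions of C15-N9. C14 and H9 of case B trade places: C14 is on the side of O13 in the form it leaves, H9 in the form it reaches. Does this bond stretch as well? C15-N9 of case B is 1.37 Å in the form it leaves, 1.45 Å at the saddle point and 1.37 Å in the form it reaches, and C15-O13 of case B is 1.22 Å in the form it leaves, 1.21 Å at the transition state and 1.22 Å in the form it reaches. What happens at the nitrogen itself? At the transition state the sum of the three bond angles at N9 of case B comes to about 335°; it is 360° in the form it leaves and 360° in the form it reaches. How do the groups on N9 sit at the top? At the transition state both groups on N9 of case B lean toward O13, one on each face of the carbonyl plane. We follow the passage through the dihedral angles. The dihedral angle O13-C15-N9-H9 of case B reads 65° at the saddle point, against about 175° in the form it leaves and about 5° in the form it reaches. In the form it leaves the dihedral angle O13-C15-N9-C14 of case B is about 0°, at the saddle point -59°, in the form it reaches about -170°. Do the neighbouring bonds join in here too? A turn about C11-C15 of case B comes with the motion, and N9-C14 of case B turns as well on the way. The departure from flat about N9-C14 of case B goes from about 15° in the form it leaves to about 45° in the transition structure and to about 55° in the form it reaches. On the board we now mark a saddle point 16.1 kcal/mol above the start for case B. End minus start of case B is 0.7 kcal/mol, too little to call one the lower. Each molecule has a single computed transition state here, and more may exist. Which amide, then, carries the taller barrier? Case A has the higher barrier, 6.8 kcal/mol above that of case B. Beside those figures we keep both drawings on the board, ketone at C8 and benzimidazole for case A, alkene at C11 and aminobenzene ring for case B. These are different molecules, so a gap in barrier need not come from the axis alone.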